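The groups on the reacting atoms can be read off the reaction as drawn, `CC[C:8](C(=O)OC)=[N+:9]=[N-:6].CC(=O)[C:5]#[CH:2]>>CC[C@@:8]1(C(=O)OC)[N:9]=[N:6][CH:2]=[C:5]1C(C)=O`. As drawn, from left to right, this step is a 1,3-dipolar cycloaddition of a diazo compound to an alkyne. In the diazo compound, C8 bears an ethyl group and a methyl ester group. C8 is joined by a double bond to N9, which carries a positive formal charge, and N9 is joined to the terminal N6, which carries a negative formal charge. The alkyne has an acetyl group on C5, and its other alkyne carbon, C2, bears one hydrogen. The product is one molecule with a five-membered ring of C8, N9, N6, C2 and C5, and it carries no formal charges. Two bonds are new on the product side: C8-C5 joins the ester-bearing carbon to the acetyl-bearing carbon, and N6-C2 joins the terminal nitrogen to the hydrogen-bearing carbon. No bond is gone outright. C8-N9 drops to a single bond, and C5-C2, a triple bond in the alkyne, is a double bond in the ring. C8 has four different substituents in the product and is drawn as a stereocentre. Reaction energies are differences between the separate, relaxed molecules of the two sides; the energies are electronic, in the gas phase; the two levels differ in how the energy is computed, not in the structures: the geometries are those of B3LYP-D3(BJ)/def2-SVP. This step's reaction energy reads -49.8 kcal/mol at B3LYP-D3(BJ)/def2-SVP and -42.3 kcal/mol at B3LYP-D3(BJ)/def2-TZVP: the reaction energy shifts by +7.5 kcal/mol. For this class (479 counted steps), shifts run from +4.5 kcal/mol to +7.5 kcal/mol in eight cases of ten, with a median of +5.4 kcal/mol; this step, one of those counted, lies at the upper end of that span. For a further step of this class, its reaction energy at B3LYP-D3(BJ)/def2-SVP plus 5.4 kcal/mol stands for the one at B3LYP-D3(BJ)/def2-TZVP, usually to within 2.1 kcal/mol, that span's farthest reach from its median; such a margin covers the move from one level to the other and says nothing of the error left at the second. Applied to this step, the rule turns -49.8 kcal/mol into -44.4 kcal/mol (plus 5.4 kcal/mol); at B3LYP-D3(BJ)/def2-TZVP the calculation gives -42.3 kcal/mol, a gap of 2.1 kcal/mol, inside the margin.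

How often such an estimate holds was counted on some computed cases of the class; for further cases it may hold less often.

This step's reaction energy is better taken from ωB97M-V/def2-TZVP, which on the same geometries gives -51.5 kcal/mol.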